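The groups on and beside the reacting atoms can be read from the drawing: `Fc1ccc([C:3]#[N+:7][O-:8])cc1.C[C:9]#[C:1]Br>>C[c:9]1[o:8][n:7][c:3](-c2ccc(F)cc2)[c:1]1Br`. As drawn, from left to right, this step is a 1,3-dipolar cycloaddition of a nitrile oxide to an alkyne. The nitrile oxide `[O-:8][N+:7]#[C:3]c1ccc(F)cc1` is the three-atom component: C3 carries a para-fluorophenyl group and is triple-bonded to N7, N7 bears a formal positive charge, and O8, singly bonded to N7, bears a formal negative charge. The alkyne `C[C:9]#[C:1]Br` has two unlike ends: C9 carries a methyl group and C1 carries a bromine atom. The product `C[c:9]1[o:8][n:7][c:3](-c2ccc(F)cc2)[c:1]1Br` is an isoxazole, a five-membered ring that runs O8, N7, C3, C1, C9, with no formal charge on any atom. Two bonds form. The new bond C3-C1 joins the aryl-bearing carbon of the nitrile oxide to the bromine-bearing carbon of the alkyne, and the new bond O8-C9 joins the oxygen to the methyl-bearing carbon. No bond breaks outright as drawn. The C3-N7 triple bond drops to a double bond, and the C1-C9 triple bond drops to a double bond as well. The energies are electronic, in the gas phase; the two levels differ in how the energy is computed, not in the structures: the geometries are those of B3LYP-D3(BJ)/def2-SVP; by reaction energy is meant the difference between the separate, relaxed molecules of the two sides. This step's reaction energy reads -81.6 kcal/mol at M06-2X/def2-TZVP and -87.7 kcal/mol at ωB97M-V/def2-TZVP; the shift is -6.1 kcal/mol. For this class (231 counted steps), the shift has a median of -4.8 kcal/mol, eight of ten from -5.4 kcal/mol to -3.9 kcal/mol; this step, one of those counted, lies under that span. Given a further step of the class, the estimate of the reaction energy at ωB97M-V/def2-TZVP is the value at M06-2X/def2-TZVP less 4.8 kcal/mol, allowing 0.9 kcal/mol, that span's farthest reach from its median; what the margin covers is the shift's spread among the counted steps, not the error of either level. This step by the rule: -81.6 kcal/mol less 4.8 kcal/mol comes to -86.4 kcal/mol, against -87.7 kcal/mol at ωB97M-V/def2-TZVP, 1.3 kcal/mol away, outside the margin.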